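`Fc1cc(F)cc([C@:7]23O[C@H:3]([CH:1]=[CH:2]2)[C:8](C(F)(F)F)=[C:6]3C(F)(F)F)c1>>Fc1cc(F)cc(-[c:7]2o[cH:3][cH:1][cH:2]2)c1.FC(F)(F)[C:8]#[C:6]C(F)(F)F`

`FC(F)(F)[C:8]1=[C:6](C(F)(F)F)[C@@H:7]2O[C@H:3]1[CH:1]=[CH:2]2>>FC(F)(F)[C:8]#[C:6]C(F)(F)F.o1[cH:7][cH:2][cH:1][cH:3]1`

As drawn, from left to right, either reaction is a retro-Diels-Alder loss of an alkyne from a 7-oxanorbornadiene to a furan.

One thing separates the two starting materials: the group on the bridgehead carbon C7. In the 3,5-difluorophenyl member that group is a benzene ring with two fluorines, each meta to the ring carbon attached to C7. In the hydrogen member C7 carries a plain hydrogen.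

The rest of the skeleton is the same in both. A six-membered carbon ring, C7, C2, C1, C3, C8 and C6, is bridged across C7 and C3 by one oxygen. C3 carries a hydrogen. C1 and C2 make up one double bond and carry a hydrogen each, while C8 and C6 make up the other and carry a trifluoromethyl group each.

In both reactions C7-C6 and C3-C8 break, and the drawing shows no new link between separate atoms. The oxygen stays on C7 and C3. C7-C2 and C1-C3 rise to double bonds, C2-C1 drops to a single bond, and C8-C6 rises to a triple bond. The changed group therefore sits directly on an atom of a breaking bond, C7.

The five-membered ring of oxygen, C7, C2, C1 and C3 ends up as the furan. The 3,5-difluorophenyl member gives a furan with the aryl ring on C7, next to the oxygen, and the hydrogen member gives furan itself. Both release the same alkyne, with a trifluoromethyl group at each end.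

The numbers compared are electronic energies in the gas phase; gaps of 1.0 kcal/mol or less are left uncalled; the zero of both barriers is the reactant at its lowest located minimum; the geometries come from B3LYP-D3(BJ)/def2-SVP for both levels.

The barriers at B3LYP/def2-SVP are 28.1 kcal/mol for the 3,5-difluorophenyl member and 32.1 kcal/mol for the hydrogen member; the 3,5-difluorophenyl member's is the lower by 4.0 kcal/mol.

At B3LYP-D3(BJ)/def2-SVP one finds a barrier of 28.8 kcal/mol for the 3,5-difluorophenyl member and of 32.3 kcal/mol for the hydrogen member; the gap is 3.5 kcal/mol, and the lower barrier is the 3,5-difluorophenyl member's.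

With the change of level the 3,5-difluorophenyl member's barrier moves by +0.7 kcal/mol and the hydrogen member's by +0.2 kcal/mol; the hydrogen member's barrier less the 3,5-difluorophenyl member's makes a gap of +4.0 kcal/mol before the change and of +3.5 kcal/mol after, a move of 0.5 kcal/mol.

Over 202 counted pairs, made of 157 reactions of this class, a barrier's move has a median size of 0.4 kcal/mol, a gap's move one of 0.2 kcal/mol, and eight of ten gaps move by no more than 0.4 kcal/mol; among the 92 pairs with a called gap at B3LYP/def2-SVP the order is the same at B3LYP-D3(BJ)/def2-SVP for 88, the other way round for none and too close to call for 4; this pair is among those counted.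

Should a further pair of this class come up, the gap at B3LYP-D3(BJ)/def2-SVP is usually found within 0.4 kcal/mol of the gap at B3LYP/def2-SVP; a single barrier is another matter: its median move, 0.4 kcal/mol, is at least twice the gap's, 0.2 kcal/mol; none of these numbers says how accurate either level is.

For this pair the gap's move is 0.5 kcal/mol: beyond the 0.4 kcal/mol of eight in ten; and the order stands: the lower barrier is the 3,5-difluorophenyl member's at B3LYP/def2-SVP and at B3LYP-D3(BJ)/def2-SVP.

How often such an estimate holds was counted on some computed cases of the class; for further cases it may hold less often.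

B3LYP-D3(BJ)/def2-SVP puts the barriers too low: on the same geometries ωB97M-V/def2-TZVP gives 35.9 kcal/mol for the 3,5-difluorophenyl member and 37.9 kcal/mol for the hydrogen member.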